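`C[C:9](C)=[CH2:3].N[NH:5][CH2:6]O`

I start with what sits where. Two methyl groups sit on C9 of `C[C:9](C)=[CH2:3]`, and C3 is the methylene end of its double bond. In `N[NH:5][CH2:6]O`, N5 carries an amino group and H5, and C6 carries a hydroxyl group and H6. N5 and C6 are joined by a single bond. The reaction as drawn is `C[C:9](C)=[CH2:3].N[NH:5][CH2:6]O>>C[CH:9](C)[CH3:3].N/[N:5]=[CH:6]\O`.

Now I list the changes. Two bonds form: C9-H6 and C3-H5. Two bonds break: H6-C6 and H5-N5. C6-N5 rises to a double bond. C9-C3 drops to a single bond. The reacting atoms form a ring of six atoms at the transition state: C3, C9, H6, C6, N5 and H5. That list is settled.

What should this cost? The forecaster reasoned that H5 would leave as a proton for C3 and that H6 would leave as a hydride for C9. It judged that this pairing would help the barrier, and that breaking a saturated carbon-hydrogen bond and the pi bond would still weigh against it. On the sequence at H6, the forecaster reasoned that H6-C6 would stretch before C9-H6 was substantially made. The forecaster expected the proton transfer to run ahead of the hydride transfer, and it concluded that the path would pass through two stages. The forecaster argued that saturating the double bond would gain more than the new carbon-nitrogen double bond would cost, so the transition state should sit near the middle.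

I turn to the calculation. Unless something else is named, an energy here is an electronic energy at B3LYP-D3(BJ)/def2-SVP in the gas phase, and a barrier is counted from the complex of the two partners; by bond order is meant the Wiberg bond order in the IAO basis, by charge the IAO charge.

I fix my eye on H6 and H5 on the climb. At 26% of the stretch of the path in which the bonds change the electronic energy at B3LYP-D3(BJ)/def2-SVP in the gas phase is 32.1 kcal/mol above the complex of the two partners, with C9-H6 at 1.61 Å (bond order 0.16), C3-H5 at 1.69 Å (0.14), H6-C6 at 1.14 Å (0.78), H5-N5 at 1.05 Å (0.78).

Where does the transition state lie? The transition state comes at 41% of the stretch of the path in which the bonds change. The saddle point stands at a barrier of 41.4 kcal/mol in electronic energy above the complex of the two partners at B3LYP-D3(BJ)/def2-SVP in the gas phase. Beside it stands a barrier of 50.6 kcal/mol in electronic energy above the complex of the two partners at ωB97M-V/def2-TZVP//B3LYP-D3(BJ)/def2-SVP in the gas phase. On the height, the blind forecast of 38.0 kcal/mol for the barrier in electronic energy above the complex of the two partners at B3LYP-D3(BJ)/def2-SVP in the gas phase was 3.4 kcal/mol too low. The blind forecast that the transition state would be central holds: judged by how far the bond changes have come, the transition state is central.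

Do the two bonds that break go in turn? Along the path H6-C6 and H5-N5 change together. I check both bonds of H6 next. H6-C6 is half changed at 42% of the stretch of the path in which the bonds change, and C9-H6 is half changed at 42% of that stretch. Concerning the sequence, the blind forecast that H6-C6 would change before C9-H6 along the path stays open: the calculation does not settle it. As to the shape of the path, the forecast that the path would run in two stages does not hold: along the path the bonds change in one stage.

I read C9-H6 and C3-H5 once more, now at the far side of the stretch. At 99% of the stretch of the path in which the bonds change the electronic energy at B3LYP-D3(BJ)/def2-SVP in the gas phase is 1.4 kcal/mol above the complex of the two partners, with C9-H6 at 1.09 Å (bond order 0.88), C3-H5 at 1.10 Å (0.92), H6-C6 at 1.80 Å (0.05), H5-N5 at 1.97 Å (0.04). At 99% of that stretch the path is not yet at its end: the energy there lies 17.4 kcal/mol above the minimum at the product end of the path. The calculation gives a reaction energy of -16.0 kcal/mol in electronic energy between the minima at the two ends of the path at B3LYP-D3(BJ)/def2-SVP in the gas phase.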